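`O=c1o[c:9](-c2ccccc2)[cH:7][cH:2][cH:1]1.C[C:3]#[CH:5]>>C[C:3]1=[CH:5][C@H:1]2C(=O)O[C@:9]1(c1ccccc1)[CH:7]=[CH:2]2`

`O=c1o[c:9](-c2ccccc2)[cH:7][cH:2][cH:1]1.[CH:5]#[CH:3]>>O=C1O[C@@:9]2(c3ccccc3)[CH:7]=[CH:2][C@@H:1]1[CH:5]=[CH:3]2`

The two reactions drawn here belong to one class: read from left to right, each is a Diels-Alder reaction of a 2-pyrone with an alkyne.

Both reactions start from the same pyrone, `O=c1[cH:1][cH:2][cH:7][c:9](-c2ccccc2)o1`, a six-membered ring made up of the ring oxygen, the carbonyl carbon and the four carbons C1, C2, C7 and C9. C1 stands next to the carbonyl carbon, and C9, which carries a phenyl group, stands next to the ring oxygen. Drawn with localised double bonds, the ring holds a diene that runs from C1 through C2 and C7 to C9, with C1 and C9 as its ends. The alkyne is propyne in the methyl member and ethyne in the hydrogen member, and in each the triple bond joins C3 and C5. Two new bonds form in both reactions, C1-C5 and C9-C3, and no bond breaks. C1-C2 drops to a single bond, C7-C9 drops to a single bond, C2-C7 rises to a double bond, and C5-C3 becomes a double bond. The one group that is changed stands on C3: a methyl group in the methyl member, a hydrogen atom in the hydrogen member. C3 is therefore an atom that gains a bond. C5 carries a hydrogen atom in both alkynes. Each product is a bridged bicyclic lactone with C1 and C9 as bridgeheads, linked by three bridges: the double bond C2-C7, the double bond C5-C3, and the carbonyl carbon with the ring oxygen.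

Which barrier is the lower is said only for gaps over 1.0 kcal/mol; one set of geometries, from B3LYP-D3(BJ)/def2-SVP, serves both kinds of energy, and the harmonic frequencies come from there too; the two barriers have one kind of zero: the separated molecules; the barriers are told at B3LYP-D3(BJ)/def2-SVP, in the gas phase, all of them; for the free energies every molecule counts as an ideal gas at 1 atm and 298.15 K; two freely moving molecules have become one body at the saddle point, which trades translation and rotation for vibration, and the free energy counts this trade where the electronic energy does not.

In electronic energy the calculation gives 20.2 kcal/mol for the methyl member and 19.8 kcal/mol for the hydrogen member, a gap of 0.4 kcal/mol: too close to call.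

In free energy, the methyl member has a barrier of 34.1 kcal/mol and the hydrogen member one of 32.0 kcal/mol; between the two lies a gap of 2.1 kcal/mol, the hydrogen member being the lower.

Between electronic energy and free energy the two barriers move by +13.9 kcal/mol (the methyl member) and +12.2 kcal/mol (the hydrogen member); the gap between the two, counted as the hydrogen member's barrier less the methyl member's, changes from -0.4 kcal/mol to -2.1 kcal/mol, by 1.7 kcal/mol.

With 533 pairs of 315 reactions of this class counted, the median size of a barrier's move is 13.3 kcal/mol, that of a gap's move 0.6 kcal/mol; 1.9 kcal/mol or less holds for eight of ten gaps; the order that is called in electronic energy, in 344 pairs, stands in free energy in 265, is turned round in 4 and is too close to call in 75; the count holds this pair too.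

Turning to a further pair of the class, the gap in electronic energy stands for the gap in free energy, give or take 1.9 kcal/mol in eight cases of ten; against a gap's 0.6 kcal/mol, a barrier's own median move is 13.3 kcal/mol: twice as much or more; what is counted is how the change of the kind of energy carries through a pair, not the error of the harmonic treatment.

With 1.7 kcal/mol, the move of this pair's gap lies within the 1.9 kcal/mol that eight of ten keep; too close to call in electronic energy, the pair's order is called in free energy: the hydrogen member has the lower barrier.

How often such an estimate holds was counted on some computed cases of the class; for further cases it may hold less often.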